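Let us start with what is drawn on the board. The reactant is `C/[CH:7]=[C:6](/O)[N:1](O)[CH:4]=O`. N1 carries a hydroxyl group and the formyl carbon C4, and it is bonded to C6. C6 bears a hydroxyl group of its own and is double-bonded to C7, which holds a methyl group and one hydrogen. The product is `C[C@@H:7]([CH:4]=O)/[C:6](O)=[N:1]/O`. Here the formyl group sits on C7, which is now a stereocentre with four different neighbours, and N1 keeps its hydroxyl group.

So the formyl group moves from nitrogen to carbon. C4-C7 forms and N1-C4 breaks. In the drawing, N1-C6 rises to a double bond and C6-C7 drops to a single bond. Along the chain, C4 is tied to N1, N1 to C6, C6 to C7, and the new bond joins C7 back to C4; at the saddle point the reacting atoms form a ring of four atoms.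

The saddle point and the minima on both sides were optimised at B3LYP-D3(BJ)/def2-SVP in the gas phase, and every other level we look at is a single point on those structures. Before any energy goes on the board we fix our convention: unless something else is named, an energy here is an electronic energy at B3LYP-D3(BJ)/def2-SVP in the gas phase, and a barrier is counted from the minimum at the reactant end of the path.

Two questions are open. How high is the climb for this formyl shift? And how far does the number differ when we keep the structures and change the level?

We take the shifts before the barriers themselves, starting with the level whose name differs from the geometry's own only by the dispersion term. For this saddle point, set against B3LYP-D3(BJ)/def2-SVP, B3LYP/def2-SVP//B3LYP-D3(BJ)/def2-SVP moves the barrier, counted from the minimum at the reactant end of the path, by 0.0 kcal/mol, which counts as about the same, both in electronic energy in the gas phase.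

Next we change both the functional and the basis set. In that case, set against B3LYP-D3(BJ)/def2-SVP, ωB97M-V/def2-TZVP//B3LYP-D3(BJ)/def2-SVP moves the barrier, counted from the minimum at the reactant end of the path, by 0.3 kcal/mol, which counts as about the same, both in electronic energy in the gas phase.

Now the barriers themselves go on the board for this one step: with the saddle point and the minima on both sides kept as optimised at B3LYP-D3(BJ)/def2-SVP, the barrier in electronic energy above the minimum at the reactant end of the path in the gas phase comes to 43.7 kcal/mol at B3LYP-D3(BJ)/def2-SVP, 43.8 kcal/mol at B3LYP/def2-SVP and 43.4 kcal/mol at ωB97M-V/def2-TZVP.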